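Question: how far along its path does the saddle point of this step lie, and where does that place the step among the steps of its class?

At the reactant end of the path, before any bond has started to change, two separate molecules are present. The step as drawn is `C/[N+:6]([CH2-:7])=[CH:3]/[C:8](C)=O.FC(F)(F)[CH:9]=[CH2:5]>>C[N:6]1[CH2:7][C@H:9](C(F)(F)F)[CH2:5][C@H:3]1[C:8](C)=O`. As drawn, from left to right, this step is a 1,3-dipolar cycloaddition of an azomethine ylide to an alkene.

One molecule, `[CH2-:7]/[N+:6](C)=[CH:3]\[C:8](C)=O`, is the azomethine ylide. Its reacting chain runs through three atoms: C7, N6 and C3. N6 stands in the middle, carries the formal positive charge and bears a methyl group. C7 is a methylene end with two hydrogens and the formal negative charge, and a single bond joins it to N6. C3 is joined to N6 by a double bond and carries one hydrogen and an acetyl group. The carbonyl carbon of that group, C8, is bonded directly to C3, and C8 bears a methyl group and the carbonyl oxygen. The two ends of the ylide therefore differ as drawn: C7 carries only hydrogens, and C3 carries the acetyl group.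

The other molecule, `[CH2:5]=[CH:9]C(F)(F)F`, is the alkene. C5 is its methylene end, with two hydrogens, and a double bond joins it to C9. C9 bears one hydrogen and the trifluoromethyl group, whose three fluorines stand on the carbon next to C9.

Each end of the ylide must now bond to one end of the alkene. C3-C5 forms, joining the carbon with the acetyl group to the methylene end of the alkene. C7-C9 forms, joining the methylene end of the ylide to the carbon with the trifluoromethyl group. Two bonds form and, as drawn, none breaks. C5-C9 and C3-N6 each drop to a single bond.

The product, `C[C:8](=O)[C@@H:3]1[CH2:5][C@@H:9](C(F)(F)F)[CH2:7][N:6]1C`, holds a five-membered ring made of N6, C7, C9, C5 and C3. N6 keeps its methyl group, and the product carries no formal charges. C3 keeps its hydrogen and acetyl group, C9 keeps its hydrogen and trifluoromethyl group, and C5 stands between these two carbons in the ring. Both C3 and C9 are drawn with a defined configuration. The transition state is endo, with the acetyl carbonyl group s-cis to the reacting C3-N6 double bond.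

How far a bond has come means the share that it has made of its change in Wiberg bond order between the path's two ends; energies are electronic, at B3LYP-D3(BJ)/def2-SVP, in the gas phase, counted from the complex of the two partners. 5.4 kcal/mol is the barrier, -44.2 kcal/mol the reaction energy. The saddle point in numbers: C3-C5 2.41 Å (bond order 0.28) and C7-C9 2.32 Å (bond order 0.30). There the two forming bonds have come 28% of their way on the mean; in its class, 258 steps computed alike, the median is 27% and eight of ten lie between 20% and 30%: this step lies inside that span. Up to a reaction energy of -43.0 kcal/mol, their median, these steps make up the more downhill half, with saddle points at a median of 26%; the other half at 27%: within a point of each other: in this class the two halves do not part; this step is of the more downhill half. Three classes, computed alike and ordered by their median reaction energies, each with that median and, behind it, the median of how far the bonds have come at its saddle points: this step's class, 258 steps: -43.0 kcal/mol, 27%; a retro-Diels-Alder loss of an alkene from a bicyclooctadiene to an arene, 43 steps: -10.3 kcal/mol, 50%; a retro-hetero-Diels-Alder loss of carbon dioxide from a 3,6-dihydro-2-pyranone to a diene, 409 steps: -0.4 kcal/mol, 53%. Eight of ten or more of the steps of this step's class keep within 7 points of its median; allow for as much on a next step of the class.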